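`COC(=O)[N-:8]/[N+:4](C)=[N:5]/C.C/[CH:3]=[CH:7]\C`

Five reacting atoms, N8, N4, N5, C3 and C7, form the ring at the saddle point of the step `COC(=O)[N-:8]/[N+:4](C)=[N:5]/C.C/[CH:3]=[CH:7]\C>>COC(=O)[N:8]1[N:4](C)[N:5](C)[C@H:3](C)[C@@H:7]1C`.

The step drawn here, read from left to right, is a 1,3-dipolar cycloaddition of an azimine to an alkene.

What do the structures show? In the three-nitrogen chain, N8 carries the ester group and the formal negative charge. N4 carries a methyl group and the formal positive charge, and a double bond joins it to N5, which bears a methyl group of its own. In the alkene, C3 and C7 share a double bond, and each carries one methyl group, the two standing cis. N5-C3 forms and N8-C7 forms, so two new bonds close the ring. N5-N4 drops to a single bond, and C3-C7 drops to a single bond.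

Where was this structure found? The saddle point, which is the exo one, and the minima on both sides were optimised at B3LYP-D3(BJ)/def2-SVP. Every other level here is a single point on those structures.

How high is the barrier, and how much does its number depend on the level? For the start, what follows is electronic energy at B3LYP-D3(BJ)/def2-SVP in the gas phase wherever nothing else is named, with each barrier counted from the separated molecules. The calculation arrives at a barrier of 4.1 kcal/mol in electronic energy above the separated molecules at B3LYP-D3(BJ)/def2-SVP in the gas phase.

What do the other two levels give for this saddle point? One single point yields a barrier of 11.7 kcal/mol in electronic energy above the separated molecules at M06-2X/def2-TZVP//B3LYP-D3(BJ)/def2-SVP in the gas phase. The next brings a barrier of 11.1 kcal/mol in electronic energy above the separated molecules at ωB97M-V/def2-TZVP//B3LYP-D3(BJ)/def2-SVP in the gas phase.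

What separates the two sides of the reaction? The optimised structures give a reaction energy in electronic energy between the separate, relaxed molecules of the two sides at B3LYP-D3(BJ)/def2-SVP in the gas phase that comes to -41.5 kcal/mol. The single points give a reaction energy in electronic energy between the separate, relaxed molecules of the two sides at M06-2X/def2-TZVP//B3LYP-D3(BJ)/def2-SVP in the gas phase that comes to -42.8 kcal/mol, and then a reaction energy in electronic energy between the separate, relaxed molecules of the two sides at ωB97M-V/def2-TZVP//B3LYP-D3(BJ)/def2-SVP in the gas phase that comes to -44.1 kcal/mol.

How far does each single-point barrier stand from that of the geometry's own level? Taking the levels in the same order, going from B3LYP-D3(BJ)/def2-SVP to M06-2X/def2-TZVP//B3LYP-D3(BJ)/def2-SVP, in electronic energy in the gas phase, raises the barrier, counted from the separated molecules, by 7.6 kcal/mol. For the remaining level, going from B3LYP-D3(BJ)/def2-SVP to ωB97M-V/def2-TZVP//B3LYP-D3(BJ)/def2-SVP, in electronic energy in the gas phase, raises the barrier, counted from the separated molecules, by 7.0 kcal/mol.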